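At the reactant end of the path no bond has begun to change, and the molecule there is a benzene ring with an ester group on one side and an unsaturated silicon-bearing chain on the other: `COC(=O)c1ccc(/C=C/C[SiH3])cc1`. With the reacting atoms labelled, the step as drawn is `COC(=O)c1ccc(/[CH:4]=[CH:7]/[CH2:2][SiH3:3])cc1>>COC(=O)c1ccc([C@H:4]([CH:7]=[CH2:2])[SiH3:3])cc1`. The step drawn here, read from left to right, is a 1,3-silyl shift of an allylsilane.

Take the chain atom by atom, starting from the ring. The ring is bonded directly to C4, which carries one hydrogen and is double-bonded to C7. C7 also carries one hydrogen, and the double bond is drawn trans, with the ring on C4 and C2 on C7 on opposite sides. C7 is singly bonded to C2, a methylene carbon. C2 holds the silyl group through Si3, and Si3 carries three hydrogens and no other group. The methyl ester stands on the ring carbon para to the one bonded to C4, so it sits on none of the reacting atoms. The ring itself stands next to the alkene, on C4, while C2 bears hydrogens alone besides its bonds to C7 and Si3.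

Four bonds change in this one step. The Si3-C2 bond breaks and the Si3-C4 bond forms, so the silyl group passes from one end of the three-carbon unit to the other. One bond forms and one breaks. The two carbon-carbon bonds of the unit trade places: C2-C7 rises to a double bond, and C7-C4 drops to a single bond. No hydrogen changes its atom, and the ring and the ester group keep their connections as drawn.

The product is `[CH2:2]=[CH:7][C@H:4]([SiH3:3])c1ccc(C(=O)OC)cc1`. In this structure C4 carries four different groups, namely hydrogen, the ring, the silyl group and C7, and it is drawn as one configuration. C7 keeps its one hydrogen, and C2 is now the methylene end of a terminal alkene. The silyl group therefore stands on the carbon that also bears the ring.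

Energies are electronic, at B3LYP-D3(BJ)/def2-SVP in the gas phase, counted from the minimum at the reactant end of the path; how far a bond has come means the share made of its change in Wiberg bond order between the path's two ends. The barrier comes to 47.2 kcal/mol, the reaction energy to +6.6 kcal/mol. The saddle point in numbers: Si3-C4 2.35 Å (bond order 0.24) and Si3-C2 2.43 Å (bond order 0.21). 52%: so far, on the mean, the two forming and breaking bonds have come at the saddle point; over 45 steps of the class, computed alike, the median is 52%, and the middle eight tenths run from 50% to 54%: this step lies inside that span. Cut in two at their median reaction energy, +4.2 kcal/mol, these steps part so: the less uphill half has its saddle points at a median of 51%, the other half at 53%: in this class the bonds have come less far at the saddle points of the less uphill steps; this step is of the more uphill half. Its class beside two others computed alike, in the order of their median reaction energies; each gives that median and the median of how far the bonds have come at the saddle points: an epoxidation of an alkene by a peracid (the Prilezhaev reaction), 176 steps: -53.6 kcal/mol, 27%; a transfer of two hydrogens from an amine borane to a carbonyl group, 148 steps: -16.1 kcal/mol, 38%; this step's class, 45 steps: +4.2 kcal/mol, 52%. In 0 of every 100 steps of this step's class the bond that stands in Si3-C4's place is further along at the saddle point than the one in Si3-C2's, in 100 the other way round; in 0 the two are level or no call can be made; in this step Si3-C2 is the further along. A next step of this step's class has 2 points to allow for around the class's median: eight of ten or more of its steps keep within that; less far the less uphill that next step is.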